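Question: which bonds must be made and broken in `C/[C:5]([C:3](=[OH+])[CH:2]=[CH2:9])=[CH:4]\C>>C[C:5]1=[C:3](O)[CH+:2][CH2:9][C@H:4]1C`, and what barrier does this step carry? As drawn, from left to right, this step is a Nazarov cyclisation.

C9-C4 is the one bond that must be made, and no pair of atoms comes apart altogether. C9-C2 drops to a single bond, and C5-C4 drops to a single bond as well.

The reactant is a protonated divinyl ketone. Its carbon backbone is an open chain that runs C9, C2, C3, C5, C4. C3 is the carbonyl carbon, and its protonated oxygen bears the formal positive charge. On one side of C3 stands an unsubstituted vinyl group: C2 carries one hydrogen, and C9 is a methylene end with two hydrogens. On the other side stands a substituted vinyl group: C5 carries a methyl group and is double-bonded to C4, which carries a methyl group and one hydrogen. The methyl group on C4 is drawn trans to C3. The two ends of the backbone, C9 and C4, are therefore unequally substituted.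

The product is a five-membered carbocycle, closed by the new C9-C4 bond. C9 is now a ring methylene, and C4 is a stereocentre bearing its methyl group and a hydrogen. C2 bears the formal positive charge and one hydrogen. C3 carries a hydroxyl group, and the ring double bond lies between C3 and C5.

Geometries from B3LYP-D3(BJ)/def2-SVP; on them electronic energies in the gas phase, barriers from the reactant at its lowest located minimum. At B3LYP/def2-SVP this step's barrier is 18.7 kcal/mol, at B3LYP-D3(BJ)/def2-SVP 17.2 kcal/mol: a move by -1.5 kcal/mol. Among the 73 steps of its class computed alike the median move is -1.5 kcal/mol; between -2.3 kcal/mol and -0.6 kcal/mol lie eight of ten: this step lies inside that span. In eight of ten or more of these steps the class's median, added to the barrier at B3LYP/def2-SVP, gave the barrier at B3LYP-D3(BJ)/def2-SVP to within 0.9 kcal/mol: on a next step of the class computed alike allow for that much. On this step itself 18.7 kcal/mol with the median added gives 17.2 kcal/mol, 0.0 kcal/mol from the 17.2 kcal/mol at B3LYP-D3(BJ)/def2-SVP: within that allowance; taken as it is, the barrier at B3LYP/def2-SVP misses that at B3LYP-D3(BJ)/def2-SVP by 1.5 kcal/mol; this step is itself among the 73 steps counted.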